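`Cl/[CH:6]=[CH:9]/[CH2:5][SiH3:7]>>Cl[C@@H:6]([SiH3:7])[CH:9]=[CH2:5]` and `c1ccc(/[CH:6]=[CH:9]/[CH2:5][SiH3:7])cc1>>c1ccc([C@H:6]([SiH3:7])[CH:9]=[CH2:5])cc1`.

The two reactions shown share their class: either one, taken from left to right as drawn, is a 1,3-silyl shift of an allylsilane.

The one change between the chloro member and the phenyl member is the group on C6: a chlorine atom in the chloro member, a phenyl ring in the phenyl member. The left-hand side of the chloro member is a three-carbon chain with a silyl group, Si7, on the methylene carbon C5; C5 is singly bonded to C9, C9 is doubly bonded to C6, and C6 bears the chlorine atom. The left-hand side of the phenyl member is that chain with the phenyl ring on C6. The right-hand side of each reaction is an isomer of its left-hand side: Si7 stands on C6, and C5 is a terminal methylene carbon doubly bonded to C9. Si7-C6 is the new bond on the right-hand side, and Si7-C5 is lost. C5-C9 rises to a double bond, and C9-C6 drops to a single bond. The changed group is bonded directly to C6 on both sides, so it sits on an atom whose bonds change: a doubly bonded carbon on the left-hand side, and on the right-hand side a saturated carbon that also bears Si7 and C9.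

The four reaction energies are electronic energies, computed at B3LYP-D3(BJ)/def2-SVP; the same structures, those optimised in the gas phase, are used in both media; for both members the reaction energy is taken between the reactant and the product, each at its lowest located minimum, right-hand side less left-hand side; a difference of 1.0 kcal/mol or less is too close to call; above that, the lower reaction energy is the more negative or less positive one. Taken in the gas phase, the reaction energy is 2.3 kcal/mol in the chloro member's case and 6.2 kcal/mol in the phenyl member's, so that the chloro member lies 3.9 kcal/mol lower. In a conductor-like polarizable continuum model of toluene the reaction energy of the chloro member is 2.3 kcal/mol and that of the phenyl member 6.4 kcal/mol: the chloro member is lower in reaction energy by 4.1 kcal/mol. The difference, the phenyl member's reaction energy less the chloro member's, is itself a reaction energy: that of a formal exchange, the phenyl member's reaction run forwards and the chloro member's run backwards. On going from the gas phase to the conductor-like model of toluene the reaction energy of the chloro member shifts by 0.0 kcal/mol, the one of the phenyl member by +0.2 kcal/mol; that takes the difference from +3.9 kcal/mol to +4.1 kcal/mol: a change of 0.2 kcal/mol. From 183 reactions of this class 241 pairs were formed and counted: one reaction energy shifts by 0.1 kcal/mol and a pair's difference by 0.1 kcal/mol (median sizes); in eight pairs out of ten the difference changes by 0.3 kcal/mol at most; a lower member is named in the gas phase in 133 pairs; in the conductor-like model of toluene that member stays lower in 127, gives way in none, and the call is too close in 6; this pair was itself counted. For one more pair from the class, take the difference as it stands in the gas phase and use that value in the conductor-like model of toluene: eight pairs out of ten stay within 0.3 kcal/mol; the lower member stays the lower in 127 of 133 pairs that can be ranked; here the difference is no steadier than a single reaction energy, whose median shift is 0.1 kcal/mol against 0.1 kcal/mol; agreement between the two settings is counted; the accuracy of the continuum model is a separate matter. Held against that rule, this pair's difference changes by 0.2 kcal/mol, within the rule's 0.3 kcal/mol; the ranking is the same both times: the chloro member lies lower in the gas phase and in the conductor-like model of toluene.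

How often such an estimate holds was counted on some computed cases of the class; for further cases it may hold less often.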